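Look at the reacting atoms as drawn: `c1c2c(C)c(C)n[n:5]c2ccc1C(NC1CN(c2cccc(F)n2)C1)=O.c1(ccc([CH2:1][Br:3])cc1)F>>Cc1c(C)n[n+:5](c2c1cc(C(NC1CN(C1)c1nc(F)ccc1)=O)cc2)[CH2:1]c1ccc(F)cc1.[Br-:3]`. What sits on them? In the substrate, N5 is bonded to the second ring nitrogen and to a ring-fusion carbon, and it carries no other group. In the fluorobenzyl bromide, C1 is a methylene carbon that bears Br3 and the fluorinated ring. Which bonds change? N5-C1 forms and C1-Br3 breaks, and the product side shows a formal positive charge on N5 beside a bromide ion. The change drawn is a displacement of halide from an alkyl halide by a pyridine-type nitrogen.

How high is the barrier of this step? Which kind of energy do you quote, and where does the count begin? For what comes now, the measure is gas-phase electronic energy, from the isolated molecules, unless noted. The neural network potential OrbMol v2 gave the structures and energies. What number do you get on that convention? This step has a barrier of 24.1 kcal/mol, in electronic energy, above the separated molecules. The path was traced from one initial conformer.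

Now change the kind of energy. What does the treatment of low modes after Grimme do? It gives each vibration a character between that of an oscillator and that of a free rotor, and the softer the vibration, the closer to the rotor. In free energy (Grimme's treatment of low modes, 298 K, 1 atm), the barrier from the separate molecules lies 15.3 kcal/mol higher than in electronic energy. You now have a barrier of 39.4 kcal/mol, in free energy, above the separated molecules.

Next, keep the same saddle point and change the zero. Do you count with the two molecules apart, or with the two partners held together as one pair? The second choice gives a barrier of 34.9 kcal/mol, in electronic energy, above the complex of the two partners. Counting from the complex of the two partners instead of the separated molecules adds 10.8 kcal/mol to the electronic barrier. The fourth number for this one saddle point is a barrier of 36.0 kcal/mol, in free energy, above the two partners' complex. The potential imitates ωB97M-V with def2-TZVPD.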